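`COC(=O)[N-:2]/[N+:3](C)=[N:9]/C.COC(=O)[CH:7]=[CH2:4]>>COC(=O)[N:2]1[N:3](C)[N:9](C)[CH2:4][C@@H:7]1C(=O)OC`

`C/[N:9]=[N+:3](\C)[N-:2]C.COC(=O)[CH:7]=[CH2:4]>>COC(=O)[C@@H:7]1[N:2](C)[N:3](C)[N:9](C)[CH2:4]1`

One class holds both reactions shown: taken from left to right as drawn, either one is a 1,3-dipolar cycloaddition of an azimine to an alkene.

Both the methoxycarbonyl member and the methyl member start from the same alkene and from an azimine with the same chain of three nitrogen atoms. In the alkene, C4 is the methylene end and C7 carries a methoxycarbonyl group, with a double bond C4-C7 between them. In the azimine, the chain consists of N2, N3 and N9 in that order: N3 and N9 each carry a methyl group, N3 is drawn with a formal positive charge, N2 with a formal negative charge, and N9-N3 is drawn as a double bond. Each left-hand side holds these two separate molecules. Each right-hand side holds one uncharged molecule with a ring of five atoms: N2, N3, N9, C4 and C7. Two bonds form, N9-C4 and N2-C7. N9-N3 drops to a single bond, C4-C7 drops to a single bond, and the formal charges on N2 and N3 are gone. The one group that is changed sits on N2: the methoxycarbonyl member has a methoxycarbonyl group there, the methyl member a methyl group. On the left-hand side, this group stands on the negatively charged end of the chain; on the right-hand side, it stands on the ring atom bonded to C7. N2 takes a new bond, so on each side the group sits directly on an atom whose bonds change.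

Right-hand side less left-hand side, taken between the separate, relaxed molecules of the two sides: that is either member's reaction energy; neither the kind of energy nor the level changes: each number is an electronic reaction energy at B3LYP-D3(BJ)/def2-SVP; lower means more negative or less positive, and a lower member is named only where the two differ by more than 1.0 kcal/mol; the four numbers rest on the structures optimised in the gas phase.

In the gas phase the methoxycarbonyl member shows a reaction energy of -46.7 kcal/mol, the methyl member one of -31.5 kcal/mol; the difference comes to 15.2 kcal/mol, and the lower value belongs to the methoxycarbonyl member.

The methoxycarbonyl member's reaction energy in a conductor-like polarizable continuum model of acetonitrile amounts to -40.4 kcal/mol, the methyl member's to -27.5 kcal/mol; the two differ by 12.9 kcal/mol, with the methoxycarbonyl member the lower.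

The difference, the methyl member's reaction energy less the methoxycarbonyl member's, is itself a reaction energy: that of a formal exchange, the methyl member's reaction run forwards and the methoxycarbonyl member's run backwards.

Putting the conductor-like model of acetonitrile in place of the gas phase shifts the methoxycarbonyl member's reaction energy by +6.3 kcal/mol and the methyl member's by +4.0 kcal/mol; with its sign, the difference is +15.2 kcal/mol before and +12.9 kcal/mol after the change, 2.3 kcal/mol apart.

For this class the count runs over 289 pairs, which draw on 214 reactions: signs aside, the median is 6.1 kcal/mol for a reaction energy's shift and 1.0 kcal/mol for a difference's change, and 1.7 kcal/mol bounds the change in eight pairs out of ten; a lower member is named in the gas phase in 224 pairs; in the conductor-like model of acetonitrile that member stays lower in 193, gives way in 1, and the call is too close in 30; this pair was itself counted.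

On a further pair from this class, the difference in the gas phase is kept as the estimate in the conductor-like model of acetonitrile, with 1.7 kcal/mol either way covering eight cases out of ten; in 193 of the 224 ranked pairs the lower member stays the same; one reaction energy alone shifts by 6.1 kcal/mol in the median, at least double the 1.0 kcal/mol of a difference; the counts compare one setting with the other and give no verdict on the continuum model.

For this pair the rule is off by 2.3 kcal/mol, a miss outside the 1.7 kcal/mol that covers eight pairs in ten; in the gas phase as in the conductor-like model of acetonitrile, the lower reaction energy belongs to the methoxycarbonyl member.

How often such an estimate holds was counted on some computed cases of the class; for further cases it may hold less often.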